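In `[CH2:3]=[C:9](OC)[O:6][CH2:7][C:8](=[CH2:4])c1ccncc1`, C9 carries a methoxy group, the methylene end C3 and the oxygen O6. From O6 a methylene carbon, C7, leads to C8, and C8 bears the methylene end C4 and a 4-pyridyl ring. In `[CH2:3]=[C:9](OC)[O:6][CH2:7][C:8](=[CH2:4])c1ccoc1` everything is drawn alike, with a 3-furyl ring in place of the 4-pyridyl ring on C8. The step as drawn for the 4-pyridyl member is `CO[C:9](=[CH2:3])[O:6][CH2:7][C:8](c1ccncc1)=[CH2:4]>>CO[C:9]([CH2:3][CH2:4][C:8](c1ccncc1)=[CH2:7])=[O:6]`, and the 3-furyl member is drawn with the same bond changes. The new bond C3-C4 forms and O6-C7 breaks, while C9-O6 and C7-C8 rise to double bonds and C8-C4 and C9-C3 drop to single bonds. The atoms C3, C4, C8, C7, O6 and C9 make up a ring of six atoms at the transition state. The varied ring stands on C8, which neither forms nor breaks a bond of its own. C8 is bonded to C4, where the new bond forms, and to C7, where the old one breaks.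

The forecaster reasoned that the allyl fragment would carry a partial positive charge at the transition state. It reasoned that a group on the central carbon of that fragment would have a muted influence. The forecaster pictured the furan ring as electron-rich, and it expected that ring to ease the positive character on the allyl part. The pyridine ring should withdraw density and slightly oppose that positive character. The forecaster concluded that the 3-furyl member would lie below the 4-pyridyl member in barrier, and it guessed a figure for the gap.

Throughout, the level is ωB97M-V/def2-TZVP//B3LYP-D3(BJ)/def2-SVP in the gas phase, the energies are given in electronic energy and a barrier is counted from the reactant at its lowest located minimum, unless something else is named. As to the direction of the effect, the blind forecast that the 3-furyl member would have the lower barrier does not hold: the barrier in electronic energy above the reactant at its lowest located minimum at ωB97M-V/def2-TZVP//B3LYP-D3(BJ)/def2-SVP in the gas phase for the 3-furyl member, 25.1 kcal/mol, is higher than that for the 4-pyridyl member, 23.9 kcal/mol. The blind forecast of 1.2 kcal/mol for the gap by which the 3-furyl member would lie below the other, both barriers taken in electronic energy above the reactant at its lowest located minimum at ωB97M-V/def2-TZVP//B3LYP-D3(BJ)/def2-SVP in the gas phase, came out 2.4 kcal/mol too large. In the calculation, the barrier in electronic energy above the reactant at its lowest located minimum at ωB97M-V/def2-TZVP//B3LYP-D3(BJ)/def2-SVP in the gas phase of the 3-furyl member lies 1.2 kcal/mol above that of the 4-pyridyl member.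

Each transition state can now be read bond by bond. C4 is bonded to C8, so C3-C4 is the next bond to ask about. In the optimised structures, C3-C4 at the transition state of the 4-pyridyl member, 2.33 Å, is shorter than that bond at the transition state of the 3-furyl member, 2.38 Å. Then comes O6-C7, the other bond at a neighbour of C8. The two structures have O6-C7 at 1.77 Å at the transition state of the 4-pyridyl member and O6-C7 at 1.80 Å at the transition state of the 3-furyl member.

How far the two bonds have come is a question of bond orders. Here the bond orders are of Wiberg's kind, in the IAO basis, at B3LYP-D3(BJ)/def2-SVP. The mean share of their change in bond order that the two forming and breaking bonds have made at the transition state of the 4-pyridyl member, 36%, and that at the transition state of the 3-furyl member, 36%, are about the same. The transition state is early in both members. How evenly the two bonds change is a further question. The synchronicity at the transition state of the 3-furyl member, 0.82, is smaller than that at the transition state of the 4-pyridyl member, 0.88. For the step as a whole, the reaction energy in electronic energy between the reactant and the product, each at its lowest located minimum at ωB97M-V/def2-TZVP//B3LYP-D3(BJ)/def2-SVP in the gas phase for the 4-pyridyl member, -37.2 kcal/mol, and that for the 3-furyl member, -36.8 kcal/mol, are about the same. Last comes the level used for the geometries: the barrier in electronic energy above the reactant at its lowest located minimum at B3LYP-D3(BJ)/def2-SVP in the gas phase for the 4-pyridyl member, 20.5 kcal/mol, and that for the 3-furyl member, 20.9 kcal/mol, are about the same.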